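`[H]/[N:7]=[C:4](N)/[C:6](C)=[N:3]/N.[NH3:1]`

On seeing the structures, the forecaster thought that ammonia would add across the conjugated chain of N7, C4, C6 and N3. N1 would attack N3 rather than a carbon, and H1 would pass to N7 at the far end.

What must change can be read off the drawings. N3 carries an amino group, C4 carries another, and C6 carries a methyl group. N3-N1 forms and N7-H1 forms, while N1-H1 breaks. In the drawn product C6-C4 rises to a double bond, and N3-C6 and C4-N7 each drop to a single bond. The reacting atoms N1, H1, N7, C4, C6 and N3 make up a ring of six atoms at the transition state. To name the molecules, partner A is `[NH3:1]`, which bears N1 and H1, and partner B is `[H]/[N:7]=[C:4](N)/[C:6](C)=[N:3]/N`, which bears N3, C4, C6 and N7.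

How hard should this step be? The forecaster reasoned that a bond between two nitrogens would be weak and burdened by lone-pair repulsion. It thought that N3 would be electron rich rather than electrophilic. The amino groups on C4 and N3 were thought to push further electron density into the chain. The forecaster judged that ammonia would be a poor nucleophile and a poor proton donor. It thought that the cyclic arrangement would offer some help by avoiding charge separation. The forecaster concluded that these burdens would weigh heavily on the barrier.

What should the transition state look like? The forecaster reasoned that a weak new bond and a step near thermoneutral or uphill would make the transition state late. It expected N3-N1 to be well on its way to a normal single bond by then, and it expected H1 to be largely transferred to N7.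

Now to the calculation, and to the frontier orbitals of the two molecules. Its orbital picture places the HOMO of partner A at -6.9 eV at B3LYP-D3(BJ)/def2-SVP and the LUMO of partner B at -0.2 eV at B3LYP-D3(BJ)/def2-SVP. The gap from the HOMO of partner A to the LUMO of partner B at B3LYP-D3(BJ)/def2-SVP, 6.7 eV, is smaller than the gap from the HOMO of partner B to the LUMO of partner A at B3LYP-D3(BJ)/def2-SVP, 7.4 eV.

What does it cost to bring the two molecules together? What follows is electronic energy at ωB97M-V/def2-TZVP on geometries from B3LYP-D3(BJ)/def2-SVP in the gas phase wherever nothing else is named, with each barrier counted from the separated molecules. The shapes they must adopt come at a price: the electronic distortion energy of partner A at B3LYP-D3(BJ)/def2-SVP in the gas phase, 86.0 kcal/mol, is larger than that of partner B, 26.9 kcal/mol. The 86.0 kcal/mol of electronic energy to distort partner A, the 26.9 kcal/mol of electronic energy to distort partner B and the electronic interaction energy of -64.9 kcal/mol between them add up to the barrier of 48.0 kcal/mol in electronic energy above the separated molecules at B3LYP-D3(BJ)/def2-SVP in the gas phase.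

How high is the barrier, then? The calculation arrives at a barrier of 59.2 kcal/mol in electronic energy above the separated molecules at ωB97M-V/def2-TZVP//B3LYP-D3(BJ)/def2-SVP in the gas phase. The blind forecast of 45.0 kcal/mol for the barrier in electronic energy above the separated molecules at ωB97M-V/def2-TZVP//B3LYP-D3(BJ)/def2-SVP in the gas phase was 14.2 kcal/mol too low.

What kind of point is the top of this climb? The optimised structure has a single imaginary frequency of 323i cm-1, and the path has a single stage. In the motion across the saddle point, N3-N1 makes up 52% of the stretching of the three forming and breaking bonds in the imaginary mode, while N1-H1 makes up 42% of the stretching of the three forming and breaking bonds in the imaginary mode, and N7-H1 makes up 6% of the stretching of the three forming and breaking bonds in the imaginary mode.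

Where does the hydrogen stand at that point? The reactants have N1-H1 measuring 1.03 Å at the reactant end of the path, and the saddle point has N1-H1 measuring 1.62 Å at the transition state. On the receiving side, the product has N7-H1 measuring 1.02 Å at the product end of the path, and the saddle point has N7-H1 measuring 1.08 Å at the transition state. The forecast of 1.30 Å for N7-H1 was 0.22 Å too long.

And the new bond between the two nitrogens? The product has N3-N1 measuring 1.42 Å at the product end of the path, and the saddle point has N3-N1 measuring 2.08 Å at the transition state. The forecast of 1.70 Å for N3-N1 was 0.38 Å too short.

One question remains, and it concerns the electrons shared in each bond. By bond order is meant the Wiberg bond order in the IAO basis, by charge the IAO charge, at B3LYP-D3(BJ)/def2-SVP. The saddle point has a bond order of 0.69 for N7-H1 at the transition state, a bond order of 0.47 for N3-N1 and a bond order of 0.21 for N1-H1. Along the chain of carbons and nitrogens stand a bond order of 1.30 for N3-C6, a bond order of 1.32 for C6-C4 and a bond order of 1.32 for C4-N7. Set against the end points, N7-H1 has covered 77% of the way to its product bond order, while N1-H1 has covered 76% of the way to its product bond order. N3-N1 has covered 46% of the way to its product bond order. At the transition state, N7-H1 is further along than N3-N1, and at the transition state, N3-N1 is less advanced than N1-H1. On average the three forming and breaking bonds stand at 66% of their change in bond order at the transition state, with a synchronicity of 0.85 at the transition state. The blind forecast that the transition state would be late holds: this is a late transition state.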